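On the board we have `CC(=O)c1ccc(N=[C:6]=[N:2]C)cc1.[O:5]=[CH:1][OH:4]>>CC(=O)c1ccc(/N=[C:6](/[NH:2]C)[O:5][CH:1]=[O:4])cc1`. N2-H4 and C6-O5 have to form, and O4-H4 has to break. The step drawn here, read from left to right, is an addition of a carboxylic acid to a carbodiimide over a ring of six, giving the O-acylisourea. Partner A is `C[N:2]=[C:6]=Nc1ccc(C(C)=O)cc1`, which bears N2 and C6, and partner B is `[O:5]=[CH:1][OH:4]`, which bears C1, O4, O5 and H4.

Now we read the atoms. N2 carries a methyl group and is joined to C6; C6 is also joined to the other nitrogen, which bears the ring with the acetyl group. In partner B, H4 is bonded to O4, and O5 is the doubly bonded oxygen on C1. Comparing the two sides of the drawing, O5-C1 drops to a single bond, N2-C6 drops to a single bond, and C1-O4 rises to a double bond.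

Let us put our questions on the board. Where is H4 at the saddle point: nearer O4 or nearer N2? What is the contact between O5 and C6 doing at that moment? Does one bond run ahead of the others, or do they all move as one?

We go to the saddle point. The optimised structure has lengths of 1.18 Å for N2-H4 and 2.12 Å for C6-O5 and 1.32 Å for O4-H4 at the transition state. To compare the bonds we need a common yardstick: by bond order is meant the Wiberg bond order in the IAO basis, at B3LYP-D3(BJ)/def2-SVP. N2-H4 has covered 57% of the way to its product bond order at the transition state, and O4-H4 has covered 58% of the way to its product bond order. C6-O5 has covered 23% of the way to its product bond order. As for the sequence, along the path O4-H4 changes before C6-O5, and along the path O4-H4 and N2-H4 change together. Along the path the bonds change in one stage. On average the three forming and breaking bonds stand at 46% of their change in bond order at the transition state, and this is a central transition state.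

Now we turn to energies, and we fix our terms: unless something else is named, an energy here is an electronic energy at PBE0-D3(BJ)/def2-TZVP on geometries from B3LYP-D3(BJ)/def2-SVP in the gas phase and a barrier is counted from the complex of the two partners. What does it cost to bend each partner into this shape? The electronic distortion energy of partner A at B3LYP-D3(BJ)/def2-SVP in the gas phase, 16.8 kcal/mol, is smaller than that of partner B, 36.0 kcal/mol. Set beside these stands an electronic interaction energy of -50.9 kcal/mol between the two distorted partners at the transition state at B3LYP-D3(BJ)/def2-SVP in the gas phase.

How high is the climb from the complex? The calculation gives a barrier that comes to 15.7 kcal/mol in electronic energy above the complex of the two partners at PBE0-D3(BJ)/def2-TZVP//B3LYP-D3(BJ)/def2-SVP in the gas phase. And where does the step end? It ends with a reaction energy of -9.3 kcal/mol in electronic energy between the minima at the two ends of the path at PBE0-D3(BJ)/def2-TZVP//B3LYP-D3(BJ)/def2-SVP in the gas phase.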